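Two bonds have to be made in `C=C/C=C/[c:5]1o[cH:9][cH:3][cH:8]1.FC(F)[CH:6]=[O:2]>>C=C/C=C/[C@@:5]12O[C@@H:9]([CH:3]=[CH:8]1)[C@@H:6](C(F)F)[O:2]2`: C9-C6 and C5-O2, and no pair of bonded atoms comes apart. The drawn structures also demand a reshuffling of the remaining bonds: C3-C8 rises to a double bond, C9-C3 drops to a single bond, C8-C5 drops to a single bond and C6-O2 drops to a single bond. As drawn, from left to right, this step is a hetero-Diels-Alder reaction of a diene with a heterodienophile. C5 and C9 are the ring carbons next to the ring oxygen of `C=C/C=C/[c:5]1[cH:8][cH:3][cH:9]o1`, and C5 carries the dienyl chain; C6 and O2 are the carbonyl pair of `[O:2]=[CH:6]C(F)F`, and C6 carries the difluoromethyl group. At the saddle point the reacting atoms form a ring of six atoms, and the shape is endo, with difluoromethyl as the reference group.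

How high does this saddle point lie? From what is that height counted, and how far does it move when the level of theory or the medium is changed? What follows is electronic energy at ωB97M-V/def2-TZVP on geometries from B3LYP-D3(BJ)/def2-SVP in the gas phase, with each barrier counted from the separated molecules, wherever nothing else is named. The step then has a barrier of 16.4 kcal/mol above the separated molecules, in electronic energy at ωB97M-V/def2-TZVP//B3LYP-D3(BJ)/def2-SVP in the gas phase. The separated molecules are one possible starting point. The minimum at the reactant end of the path is another, and there the count gives a barrier of 20.6 kcal/mol above the complex of the two partners, in electronic energy at ωB97M-V/def2-TZVP//B3LYP-D3(BJ)/def2-SVP in the gas phase. How far apart do the two zeros lie for the method that supplied the geometries? Counted from the complex of the two partners the barrier in electronic energy at B3LYP-D3(BJ)/def2-SVP in the gas phase is 6.2 kcal/mol higher than counted from the separated molecules. Keep basis-set superposition in mind: with a double-zeta basis, partners that sit close use each other's basis functions, so the complex and the saddle point both come out a few kcal/mol too low relative to the separated molecules.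

The geometries can stay fixed while the energy is evaluated anew. With the saddle point and the minima on both sides kept as optimised at B3LYP-D3(BJ)/def2-SVP, the barrier in electronic energy above the separated molecules in the gas phase comes to 16.1 kcal/mol at B3LYP-D3(BJ)/def2-SVP, 16.9 kcal/mol at M06-2X/6-311+G(d,p), 18.8 kcal/mol at M06-2X/def2-TZVP and 16.4 kcal/mol at ωB97M-V/def2-TZVP. How far does each change of method carry the number? Set against B3LYP-D3(BJ)/def2-SVP, M06-2X/6-311+G(d,p)//B3LYP-D3(BJ)/def2-SVP moves the barrier, counted from the separated molecules, by 0.8 kcal/mol: the two values count as about the same; both barriers are in electronic energy in the gas phase. In the same comparison, set against B3LYP-D3(BJ)/def2-SVP, M06-2X/def2-TZVP//B3LYP-D3(BJ)/def2-SVP raises the barrier, counted from the separated molecules, by 2.7 kcal/mol; both barriers are in electronic energy in the gas phase.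

Last comes the medium. At B3LYP-D3(BJ)/def2-SVP, in electronic energy, a conductor-like polarizable continuum model of acetonitrile in place of the gas phase lowers the barrier, counted from the separated molecules, by 1.7 kcal/mol, and at B3LYP-D3(BJ)/def2-SVP, in electronic energy, the SMD (solvation model based on density) continuum model of acetonitrile in place of the gas phase lowers the barrier, counted from the separated molecules, by 1.6 kcal/mol. The second solvent gives a pair of its own: at B3LYP-D3(BJ)/def2-SVP, in electronic energy, a conductor-like polarizable continuum model of toluene in place of the gas phase moves the barrier, counted from the separated molecules, by 0.9 kcal/mol: the two values count as about the same, and at B3LYP-D3(BJ)/def2-SVP, in electronic energy, the SMD (solvation model based on density) continuum model of toluene in place of the gas phase moves the barrier, counted from the separated molecules, by 0.6 kcal/mol: the two values count as about the same.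

Where does the step lead? The path has a reaction energy that comes to 12.2 kcal/mol between the minima at the two ends of the path, in electronic energy at B3LYP-D3(BJ)/def2-SVP in the gas phase. It also has a reaction energy that comes to 3.3 kcal/mol between the minima at the two ends of the path, in electronic energy at ωB97M-V/def2-TZVP//B3LYP-D3(BJ)/def2-SVP in the gas phase.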